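`C[C:7]1=[CH:4][C:5](=O)[C@@H:2]1CC#N`

A: A methyl group sits on C7 and a cyanomethyl group on C2. C5 carries the carbonyl oxygen, and C4, between C5 and C7, carries one hydrogen. C2 carries one hydrogen besides its cyanomethyl group, and it is the one saturated carbon of the ring. The drawn reaction is `C[C:7]1=[CH:4][C:5](=O)[C@@H:2]1CC#N>>C/[C:7]([CH:4]=[C:5]=O)=[CH:2]\CC#N`.

B: And the ring itself?

A: The reactant holds a four-membered ring with one carbon-carbon double bond in it. That double bond joins C7 and C4.

B: Does either group stand on an atom of a changing bond?

A: Both do. The cyano group stands one carbon further out, on the methylene next to C2. The methyl group stays on C7 and the cyanomethyl group stays on C2 in the open chain.

B: Then which bonds change?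

A: C5-C2 breaks, and no new bond forms. C5-C4 rises to a double bond, which gives C5 two double bonds, one of them to oxygen. C7-C2 rises to a double bond. C4-C7 drops to a single bond. As drawn, from left to right, this step is an electrocyclic ring opening of a cyclobutenone to a vinylketene.

B: What would one expect from the structures alone for the height of the climb?

A: The forecaster reasoned that opening the ring and building the ketene unit would ease the step. It also reasoned that a carbon-carbon bond would still have to be largely broken at the saddle point. The forecaster thought the cyano group would exert only a mild pull through its saturated link. It judged that neither substituent should shift the barrier much.

B: And the position of the top?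

A: The forecaster expected a roughly balanced reaction, since the gain from opening the ring would be offset by trading a ketone for a ketene. The forecaster concluded that the transition state should sit near the middle of the path.

B: What shape of path would go with that?

A: The forecaster reasoned that bond breaking and the pi reorganization would be coupled in one motion, and it expected a single smooth stage with no intermediate.

B: Then let us walk the path. On what terms do we read it?

A: Energies are given in electronic energy at B3LYP-D3(BJ)/def2-SVP in the gas phase, unless something else is named, and a barrier is counted from the minimum at the reactant end of the path. The bond orders are of Wiberg's kind, in the IAO basis.

B: Which bond do we watch, and what does the energy show beside it?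

A: The bond between the carbonyl carbon and the saturated ring carbon. 3% into the stretch of the path in which the bonds change, the electronic energy at B3LYP-D3(BJ)/def2-SVP in the gas phase stands at 9.7 kcal/mol above the minimum at the reactant end of the path; C5-C2 is 1.65 Å long (bond order 0.85).

B: At what place is that bond half changed, and where is the top?

A: C5-C2 is half changed at 55% of the stretch of the path in which the bonds change. The transition state lies at 59% of that stretch. As to position, the blind forecast that the transition state would be central holds: judged by how far the bond changes have come, the transition state is central.

B: How high is the top?

A: The saddle point carries a barrier of 24.9 kcal/mol in electronic energy above the minimum at the reactant end of the path at B3LYP-D3(BJ)/def2-SVP in the gas phase. Beside it stands a barrier of 27.9 kcal/mol in electronic energy above the minimum at the reactant end of the path at ωB97M-V/def2-TZVP//B3LYP-D3(BJ)/def2-SVP in the gas phase. On the height, the blind forecast of 28.0 kcal/mol for the barrier in electronic energy above the minimum at the reactant end of the path at B3LYP-D3(BJ)/def2-SVP in the gas phase came out 3.1 kcal/mol too high. The blind forecast that the path would run in one stage holds: the path runs in one stage.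

B: What is left of the breaking bond on the far side of the top?

A: 97% into the stretch of the path in which the bonds change, the electronic energy at B3LYP-D3(BJ)/def2-SVP in the gas phase stands at 14.5 kcal/mol above the minimum at the reactant end of the path; C5-C2 is 2.48 Å long (bond order 0.10). The point at 97% of that stretch is not the path's end: its energy stands 13.1 kcal/mol above the minimum at the product end of the path. The calculation gives a 1.4 kcal/mol reaction energy in electronic energy between the minima at the two ends of the path at B3LYP-D3(BJ)/def2-SVP in the gas phase.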